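What the forecaster saw was this: `FC(F)(c1ccc(cc1)-c1nn(Cc2[c:9]([cH:4][c:7](-n3cc[nH]c3=S)[c:11](Cl)c2)[O:1][C:8]([CH:5]=[CH2:10])(C)C)c(=O)o1)F>>[C:7]1([C@H:4]([CH2:10][CH:5]=[C:8](C)C)[C:9](=[O:1])C(=C[C:11]=1Cl)Cn1nc(-c2ccc(cc2)C(F)(F)F)oc1=O)n1c([nH]cc1)=S`. The forecaster thought first of the two methyl groups on C8. The reaction is the Claisen rearrangement of an allyl aryl ether.

In the reactant, O1 joins the ring carbon C9 to C8, and C8 carries those two methyl groups and a vinyl group, with C5 double-bonded to C10. C4 is the ring carbon with a hydrogen beside C9. Its other neighbour, C7, bears a five-membered ring with a carbon-sulfur double bond, and C11, beside C7, bears chlorine. In the product a new C10-C4 bond forms and the C8-O1 bond breaks. O1-C9 and C5-C8 each rise to a double bond, C10-C5 turns into a single bond, C9-C4 and C4-C7 drop to single bonds, and C7-C11 becomes a double bond.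

The forecaster reasoned that the ring would give up its benzene character in this step and that this would cost energy. It reasoned that the methyl groups should pay back part of that cost. The forecaster judged the C8-O1 bond to be weak because of the tertiary allylic carbon at C8. Positive charge and radical character at C8 should be well stabilised at the transition state, and that should bring the barrier down. The forecaster argued that the aryloxy fragment with its chlorine and heteroaryl group would leave a little more readily, while the neighbouring ring on C7 would offset this a little.

The forecaster pictured a transition state close to a pair of fragments, allyl and phenoxy, with breaking running ahead of making. It concluded that C8-O1 should be stretched well beyond its value in an unsubstituted allyl ether. It reasoned that C10-C4 should be long too, since the ring carbon would be a reluctant partner and the hindered surroundings would delay bonding.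

Energies come next, and values are gas-phase electronic energy, counted from the starting minimum, unless said otherwise. A neural network potential named OrbMol v2 supplied both geometries and energies. This step carries a reaction energy that comes to 8.9 kcal/mol from the first minimum to the last. For the climb itself, the calculation arrives at a barrier that comes to 35.0 kcal/mol. The blind guess of 30.5 kcal/mol for the barrier was 4.5 kcal/mol too low. One initial conformer lies behind the barrier.

For how far each bond has changed, the Wiberg bond orders stem from GFN2-xTB. Of the two drawn changes, the calculation reports C10-C4 with a bond order of 0.32 in the transition structure and C8-O1 with a bond order of 0.24. Within the ring, the computed structure has C9-C4 with a bond order of 1.19, C4-C7 with a bond order of 1.25 and C7-C11 with a bond order of 1.47. On the oxygen and the side chain one finds O1-C9 with a bond order of 1.47, C5-C8 with a bond order of 1.40 and C10-C5 with a bond order of 1.50.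

Now the distances. For the bond that breaks, the optimised structures have C8-O1 at 1.45 Å at the path's start and C8-O1 measuring 2.16 Å in the transition state. The guess of 2.35 Å for C8-O1 ended up 0.19 Å too long. For the new bond, they have a C10-C4 distance of 1.57 Å in the path's last minimum and C10-C4 measuring 2.19 Å in the transition structure. The guess of 2.45 Å for C10-C4 came out 0.26 Å too long. The potential stands in for ωB97M-V in def2-TZVPD. To match DFT on similar steps, the energy of the saddle point was lowered by three tenths of a kcal/mol.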